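I start with what is drawn: `[BH3-:1][NH3+:8].C[C:3](C)=[N:4]c1ccc(C#N)cc1>>[BH2:1][NH2:8].C[CH:3](C)[NH:4]c1ccc(C#N)cc1`. B1 carries three hydrogens, H1 among them, and a formal negative charge. N8 carries three hydrogens, H8 among them, and a formal positive charge. B1 and N8 are bonded to each other. In the second molecule, C3 bears two methyl groups and a double bond to N4. N4 bears a benzene ring, and that ring has a cyano group at the position opposite N4.

Now I follow the hydrogens. H8 must move from N8 to N4. H1 must move from B1 to C3. So H8-N4 and H1-C3 form, while H8-N8 and B1-H1 break. C3-N4 drops to a single bond. As drawn, from left to right, this step is a transfer of two hydrogens from an amine borane to an imine.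

I have three questions. How high is the saddle point between these two ends? Is that height one number, or several? Where does the step lead?

I fix my convention now: the level is ωB97M-V/def2-TZVP//B3LYP-D3(BJ)/def2-SVP in the gas phase and the energies are given in electronic energy, unless something else is named; a barrier is counted from the separated molecules. My starting point is the bare saddle point, and the calculation places it at a barrier of 14.7 kcal/mol in electronic energy above the separated molecules at ωB97M-V/def2-TZVP//B3LYP-D3(BJ)/def2-SVP in the gas phase.

Zero-point energy is my next stop. Here I write down a barrier of 13.8 kcal/mol in electronic energy with zero-point energy above the separated molecules at ωB97M-V/def2-TZVP//B3LYP-D3(BJ)/def2-SVP in the gas phase. Going from electronic energy to electronic energy with zero-point energy at B3LYP-D3(BJ)/def2-SVP in the gas phase moves the barrier, counted from the separated molecules, by 0.9 kcal/mol, which counts as about the same.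

I move on to enthalpy. The same saddle point now carries a barrier of 12.6 kcal/mol in enthalpy above the separated molecules at ωB97M-V/def2-TZVP//B3LYP-D3(BJ)/def2-SVP in the gas phase. Going from electronic energy to enthalpy at B3LYP-D3(BJ)/def2-SVP in the gas phase lowers the barrier, counted from the separated molecules, by 2.1 kcal/mol.

Free energy comes next, and I take the harmonic form to begin with. The calculation gives a barrier of 26.1 kcal/mol in free energy (harmonic, 1 atm) above the separated molecules at ωB97M-V/def2-TZVP//B3LYP-D3(BJ)/def2-SVP in the gas phase. Going from electronic energy to free energy (harmonic, 1 atm) at B3LYP-D3(BJ)/def2-SVP in the gas phase raises the barrier, counted from the separated molecules, by 11.4 kcal/mol.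

Then I change the treatment of the soft vibrations. In the scheme after Grimme, each vibration's entropy lies between that of a harmonic oscillator and that of a free rotor, and the softer the vibration, the closer to the rotor, while zero-point energy and enthalpy stay harmonic. That scheme brings a barrier of 26.3 kcal/mol in free energy (low modes after Grimme, 1 atm) above the separated molecules at ωB97M-V/def2-TZVP//B3LYP-D3(BJ)/def2-SVP in the gas phase.

The standard state is my final change. With the harmonic treatment, I now have a barrier of 24.2 kcal/mol in free energy (harmonic, 1 M) above the separated molecules at ωB97M-V/def2-TZVP//B3LYP-D3(BJ)/def2-SVP in the gas phase. With the scheme after Grimme, I arrive at a barrier of 24.4 kcal/mol in free energy (low modes after Grimme, 1 M) above the separated molecules at ωB97M-V/def2-TZVP//B3LYP-D3(BJ)/def2-SVP in the gas phase.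

That settles the saddle point, and I turn to where the step leads. I note a -22.0 kcal/mol reaction energy in electronic energy between the minima at the two ends of the path at B3LYP-D3(BJ)/def2-SVP in the gas phase. I close on a -22.2 kcal/mol reaction energy in electronic energy between the minima at the two ends of the path at ωB97M-V/def2-TZVP//B3LYP-D3(BJ)/def2-SVP in the gas phase.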